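`CC[C:3](=O)[NH:2][CH3:4]`

Notes on one step, for later use. Start with the groups at the reacting atoms: C3 is a carbonyl carbon carrying an ethyl group and a doubly bonded oxygen, and its third neighbour is N2. N2 bears one hydrogen and links C3 to C4. C4 is a methyl carbon, and H4 is one of its three hydrogens. The step as drawn: `CC[C:3](=O)[NH:2][CH3:4]>>CC[CH:3]=O.[NH:2]=[CH2:4]`.

By its class are meant the steps of two public data sets, computed anew, that share its pattern of bonds formed, broken and changed in order between the same elements.

The reactant is a secondary amide, the amide of propanoic acid with a methyl group on nitrogen. It is a single neutral open-chain molecule, and no atom carries a formal charge. Nothing else takes part: one molecule goes in and two come out, propanal and methanimine. C3 and C4 are both bonded to N2, so the hydrogen that changes partner passes between two carbons with the nitrogen between them. The C4-H4 bond breaks and the C3-H4 bond forms. In the same step the C3-N2 bond, the amide bond itself, breaks, and that cuts the molecule in two. N2-C4 rises to a double bond. The ethyl group and the carbonyl oxygen on C3 are on neither list of changes. What is new in the products: C3 is now an aldehyde carbon bearing the former H4 where it bore N2, and the imine has its new double bond, with one hydrogen on N2 and two on C4. At the saddle point the reacting atoms form a ring of four atoms: C3, N2, C4 and H4.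

On geometries from B3LYP-D3(BJ)/def2-SVP throughout: electronic energies in the gas phase, with barriers from the minimum at the reactant end of the path.

At M06-2X/def2-TZVP this step's barrier is 94.6 kcal/mol, at ωB97M-V/def2-TZVP 93.7 kcal/mol: a move by -0.9 kcal/mol. Its class, 86 steps computed alike, has a median of -1.1 kcal/mol for that change, with eight of ten from -2.0 kcal/mol to -0.3 kcal/mol: this step lies inside that span. The barrier at M06-2X/def2-TZVP with the class's median added came within 0.9 kcal/mol of the barrier at ωB97M-V/def2-TZVP in eight of ten or more of these steps: allow for as much on a next step of the class. For this step the sum is 93.5 kcal/mol and the barrier at ωB97M-V/def2-TZVP 93.7 kcal/mol: 0.2 kcal/mol apart, within the allowance; with nothing added the two barriers lie 0.9 kcal/mol apart; this step is one of the 86 steps counted.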